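Which groups sit at the reacting atoms? In `C=C/[CH:7]=[C:5](\[CH:2]=[CH:6]/[CH3:8])OC`, C8 is a methyl carbon on C6, C5 carries a methoxy group, and C7 carries a vinyl group. What must change? The H8-C8 bond breaks and the H8-C7 bond forms. C6-C8 rises to a double bond and C2-C5 rises to a double bond. C2-C6 drops to a single bond and C5-C7 drops to a single bond. The product is `[CH2:8]=[CH:6]/[CH:2]=[C:5](\[CH2:7]C=C)OC`, with the vinyl group now on the methylene C7.

What should such a shift cost? The forecaster reasoned that the hydrogen must pass through a partially bonded transition state. It reasoned that the chain must distort out of planarity to bring its ends together. The forecaster thought the methoxy group on C5 should ease that cost somewhat. The forecaster reasoned that the product should lose one conjugative interaction. It judged that trading a substituted alkene for a terminal one should add to the cost. The forecaster concluded that the step should be uphill and that this should push the barrier up further.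

Any test of this needs a fixed convention: what follows is electronic energy at ωB97M-V/def2-TZVP on geometries from B3LYP-D3(BJ)/def2-SVP in the gas phase wherever nothing else is named, with each barrier counted from the reactant at its lowest located minimum. How high is the saddle point? The calculation arrives at a barrier of 41.0 kcal/mol in electronic energy above the reactant at its lowest located minimum at ωB97M-V/def2-TZVP//B3LYP-D3(BJ)/def2-SVP in the gas phase. The blind forecast of 37.0 kcal/mol for the barrier in electronic energy above the reactant at its lowest located minimum at ωB97M-V/def2-TZVP//B3LYP-D3(BJ)/def2-SVP in the gas phase came out 4.0 kcal/mol too low. And what separates the two sides? Comparing the minima yields a reaction energy in electronic energy between the separate, relaxed molecules of the two sides at ωB97M-V/def2-TZVP//B3LYP-D3(BJ)/def2-SVP in the gas phase that comes to 1.3 kcal/mol. For the balance of the step, the blind forecast of 6.0 kcal/mol for the reaction energy in electronic energy between the separate, relaxed molecules of the two sides at ωB97M-V/def2-TZVP//B3LYP-D3(BJ)/def2-SVP in the gas phase came out 4.7 kcal/mol too high.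

Is a bare electronic energy enough? Zero-point energy is the vibrational energy that a molecule keeps even in its lowest state. With that term included, the saddle point stands at a barrier of 38.0 kcal/mol in electronic energy with zero-point energy above the reactant at its lowest located minimum at ωB97M-V/def2-TZVP//B3LYP-D3(BJ)/def2-SVP in the gas phase. Going from electronic energy to electronic energy with zero-point energy at B3LYP-D3(BJ)/def2-SVP in the gas phase lowers the barrier, counted from the reactant at its lowest located minimum, by 3.0 kcal/mol. What does enthalpy say? Its answer is a barrier of 37.1 kcal/mol in enthalpy above the reactant at its lowest located minimum at ωB97M-V/def2-TZVP//B3LYP-D3(BJ)/def2-SVP in the gas phase. Going from electronic energy to enthalpy at B3LYP-D3(BJ)/def2-SVP in the gas phase lowers the barrier, counted from the reactant at its lowest located minimum, by 3.9 kcal/mol.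

Free energy asks for two further choices. With harmonic modes, the calculation has a barrier of 39.7 kcal/mol in free energy (harmonic, 1 atm) above the reactant at its lowest located minimum at ωB97M-V/def2-TZVP//B3LYP-D3(BJ)/def2-SVP in the gas phase. Does the standard state matter? Its counterpart is a barrier of 39.7 kcal/mol in free energy (harmonic, 1 M) above the reactant at its lowest located minimum at ωB97M-V/def2-TZVP//B3LYP-D3(BJ)/def2-SVP in the gas phase. Going from electronic energy to free energy (harmonic, 1 atm) at B3LYP-D3(BJ)/def2-SVP in the gas phase lowers the barrier, counted from the reactant at its lowest located minimum, by 1.2 kcal/mol. And the low modes? Treated after Grimme, they yield a barrier of 39.2 kcal/mol in free energy (low modes after Grimme, 1 atm) above the reactant at its lowest located minimum at ωB97M-V/def2-TZVP//B3LYP-D3(BJ)/def2-SVP in the gas phase. The counterpart for that treatment is a barrier of 39.2 kcal/mol in free energy (low modes after Grimme, 1 M) above the reactant at its lowest located minimum at ωB97M-V/def2-TZVP//B3LYP-D3(BJ)/def2-SVP in the gas phase. Going from electronic energy to free energy (low modes after Grimme, 1 atm) at B3LYP-D3(BJ)/def2-SVP in the gas phase lowers the barrier, counted from the reactant at its lowest located minimum, by 1.8 kcal/mol.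

One question remains: how much hangs on the method? On the geometries optimised at B3LYP-D3(BJ)/def2-SVP, the saddle point's and those of the minima on both sides, the barrier in electronic energy above the reactant at its lowest located minimum in the gas phase comes to 39.5 kcal/mol at B3LYP-D3(BJ)/def2-SVP, 40.2 kcal/mol at B3LYP-D3(BJ)/def2-TZVP, 37.7 kcal/mol at PBE0-D3(BJ)/def2-SVP and 41.0 kcal/mol at ωB97M-V/def2-TZVP. Going from B3LYP-D3(BJ)/def2-SVP to B3LYP-D3(BJ)/def2-TZVP//B3LYP-D3(BJ)/def2-SVP, in electronic energy in the gas phase, moves the barrier, counted from the reactant at its lowest located minimum, by 0.7 kcal/mol, which counts as about the same. Going from B3LYP-D3(BJ)/def2-SVP to PBE0-D3(BJ)/def2-SVP//B3LYP-D3(BJ)/def2-SVP, in electronic energy in the gas phase, lowers the barrier, counted from the reactant at its lowest located minimum, by 1.8 kcal/mol.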